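`N#Cc1ccc([C@@:3]2(C(F)(F)F)[CH2:4][C:9](=O)[O:6]2)cc1`

Start with what you can see in the drawing: a four-membered lactone ring. C3 carries a trifluoromethyl group and an aryl ring with a cyano group on it, and O6 joins C3 to the carbonyl carbon C9. C4 is a methylene, bonded to both C3 and C9. Now the step itself: `N#Cc1ccc([C@@:3]2(C(F)(F)F)[CH2:4][C:9](=O)[O:6]2)cc1>>N#Cc1ccc([C:3](C(F)(F)F)=[O:6])cc1.O=[C:9]=[CH2:4]`. The step drawn here, read from left to right, is a [2+2] cycloreversion of a beta-lactone to a ketene and a carbonyl compound.

What changes in the drawing? Two bonds break, C4-C3 and O6-C9. C3-O6 rises to a double bond, and C4-C9 rises to a double bond. C3 keeps both of its substituents and leaves as the ketone `N#Cc1ccc(C(=O)C(F)(F)F)cc1`, while C4 and C9 leave as `C=C=O`.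

What should you expect from the structures alone? The forecaster reasoned that a ketone next to a trifluoromethyl group would gain less from its new carbon-oxygen double bond than an ordinary ketone. It thought the cyano group would weaken the help of the aryl ring. Ketene was expected to be a high-energy fragment, while opening the ring was expected to repay that cost only in part. The forecaster concluded that the fragmentation would be uphill. The forecaster argued that two single bonds would have to stretch at once with little charge stabilisation available. It expected the barrier to lie above the reaction energy.

How high does the climb come out? Before you read any energy, fix what it means. Energies are given in electronic energy at ωB97M-V/def2-TZVP//B3LYP-D3(BJ)/def2-SVP in the gas phase, unless something else is named, and a barrier is counted from the reactant at its lowest located minimum. The calculation gives this step a barrier of 57.7 kcal/mol in electronic energy above the reactant at its lowest located minimum at ωB97M-V/def2-TZVP//B3LYP-D3(BJ)/def2-SVP in the gas phase. The blind forecast of 49.0 kcal/mol for the barrier in electronic energy above the reactant at its lowest located minimum at ωB97M-V/def2-TZVP//B3LYP-D3(BJ)/def2-SVP in the gas phase came out 8.7 kcal/mol too low.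

Now keep the geometries and change the level. What do you get? On the geometries optimised at B3LYP-D3(BJ)/def2-SVP, the saddle point's and those of the minima on both sides, the barrier in electronic energy above the reactant at its lowest located minimum in the gas phase comes to 52.9 kcal/mol at B3LYP-D3(BJ)/def2-SVP, 57.3 kcal/mol at M06-2X/def2-TZVP, 59.1 kcal/mol at PBE0-D3(BJ)/def2-SVP, 62.2 kcal/mol at ωB97X-D/def2-SVP and 57.7 kcal/mol at ωB97M-V/def2-TZVP. Take the shifts one at a time, starting from the level that produced the geometries. Set against B3LYP-D3(BJ)/def2-SVP, M06-2X/def2-TZVP//B3LYP-D3(BJ)/def2-SVP raises the barrier, counted from the reactant at its lowest located minimum, by 4.4 kcal/mol, both in electronic energy in the gas phase. Next, set against B3LYP-D3(BJ)/def2-SVP, PBE0-D3(BJ)/def2-SVP//B3LYP-D3(BJ)/def2-SVP raises the barrier, counted from the reactant at its lowest located minimum, by 6.2 kcal/mol, both in electronic energy in the gas phase. And the third one: set against B3LYP-D3(BJ)/def2-SVP, ωB97X-D/def2-SVP//B3LYP-D3(BJ)/def2-SVP raises the barrier, counted from the reactant at its lowest located minimum, by 9.3 kcal/mol, both in electronic energy in the gas phase.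

Where does the step lead? The path has a reaction energy in electronic energy between the minima at the two ends of the path at B3LYP-D3(BJ)/def2-SVP in the gas phase that comes to 25.4 kcal/mol. The same path has a reaction energy in electronic energy between the minima at the two ends of the path at ωB97M-V/def2-TZVP//B3LYP-D3(BJ)/def2-SVP in the gas phase that comes to 28.7 kcal/mol. The step has a reaction energy in electronic energy between the separate, relaxed molecules of the two sides at ωB97M-V/def2-TZVP//B3LYP-D3(BJ)/def2-SVP in the gas phase that comes to 32.7 kcal/mol. The blind forecast of 17.0 kcal/mol for the reaction energy in electronic energy between the separate, relaxed molecules of the two sides at ωB97M-V/def2-TZVP//B3LYP-D3(BJ)/def2-SVP in the gas phase came out 15.7 kcal/mol too low.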